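`C[N:2]([CH:1]=[O:9])[CH:4](C)C`

The ring to keep in view has four atoms at the saddle point, C1, N2, C4 and O9, and the step it belongs to is drawn as `C[N:2]([CH:1]=[O:9])[CH:4](C)C>>C/[N:2]=[CH:1]/[O:9][CH:4](C)C`. The steps classed with this one are steps that start from one molecule, taken from two public data sets and computed anew; they share one pattern of bonds with it: a carbon-oxygen bond forms, a carbon-nitrogen bond breaks, a carbon-nitrogen single bond becomes a double bond and a carbon-oxygen double bond becomes a single bond. Membership goes by the changing bonds and by which of them share an atom, not by what else the molecule bears; the largest member has 10 non-hydrogen atoms.

The reactant `C[CH:4](C)[N:2](C)[CH:1]=[O:9]` is a formamide. Its nitrogen, N2, carries three groups: the formyl carbon C1, a methyl group and an isopropyl group attached through C4. N2 has no hydrogen on it. C1 bears one hydrogen and is double-bonded to O9. C4 is a secondary carbon: it bears one hydrogen and two methyl groups. Reactant and product are isomers, with the same atoms joined in a new way. The atom that changes its neighbour is C4, an isopropyl carbon on nitrogen in the reactant and on oxygen in the product. C4-N2 breaks and C4-O9 forms. N2-C1 rises to a double bond, and C1-O9 drops to a single bond. The product `C/[N:2]=[CH:1]/[O:9][CH:4](C)C` is an imidate: O9 now links C1 to C4, N2 bears its methyl group and a double bond to C1, and C1 bears its hydrogen, N2 and O9.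

The two barriers are taken from the minimum at the reactant end of the path; one level serves throughout, B3LYP-D3(BJ)/def2-SVP, for geometries and harmonic frequencies too; free energies are for an ideal gas at 1 atm, 298.15 K; in this class one molecule passes through the saddle point. Zero-point energy, thermal enthalpy and entropy all change on the way up; the first two changes, and minus the temperature times the third, make the electronic barrier a free energy of activation. In electronic energy the barrier is 68.2 kcal/mol, in free energy 65.6 kcal/mol: this step's correction comes to -2.6 kcal/mol. The class is counted over 111 steps: their median correction is -2.3 kcal/mol, and four in five of them fall between -3.1 kcal/mol and -1.1 kcal/mol; the step told here lies inside that range. The rule to carry over: electronic barrier less 2.3 kcal/mol gives the barrier in free energy, within 1.2 kcal/mol for at least four in five counted steps. What the median correction gives here, 65.9 kcal/mol, misses the computed 65.6 kcal/mol by 0.3 kcal/mol: inside the margin.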